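`[CH:2]#[N+:4][NH-:1].C[C:8](C1CCC1)=[CH2:9]`

I start with the ring of reacting atoms at the saddle point: five atoms, C2, N4, N1, C9 and C8. Now I write the step down as drawn: `[CH:2]#[N+:4][NH-:1].C[C:8](C1CCC1)=[CH2:9]>>C[C@@:8]1(C2CCC2)[CH:2]=[N:4][NH:1][CH2:9]1`. As drawn, from left to right, this step is a 1,3-dipolar cycloaddition of a nitrile imine to an alkene.

I read the left side. C2 carries one hydrogen and a triple bond to N4. N4 bears the positive charge. N1 bears the negative charge and one hydrogen. In the alkene, C8 carries a methyl group and a four-membered carbon ring. C9 is the methylene end of the double bond.

Now I read the right side. Two bonds form: C2-C8 and N1-C9. C8-C9 drops to a single bond. C2-N4 is drawn triple on the left and double on the right. C8 now has four carbon neighbours, and the new ring holds the methyl group and the four-membered ring on that one atom.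

The saddle point and the minima on both sides were optimised at B3LYP-D3(BJ)/def2-SVP. Every other level here is a single point on those geometries. I set my questions down. How high is the barrier at the geometry's own level? What does each other level give? How far does each of those barriers stand from the geometry's own?

Energies are given in electronic energy at B3LYP-D3(BJ)/def2-SVP in the gas phase and a barrier is counted from the separated molecules, unless something else is named. I take the home level now: the step has a barrier of 7.6 kcal/mol above the separated molecules, in electronic energy at B3LYP-D3(BJ)/def2-SVP in the gas phase.

On to the single points. The calculation puts the step at a barrier of 13.2 kcal/mol above the separated molecules, in electronic energy at B3LYP/6-31G(d)//B3LYP-D3(BJ)/def2-SVP in the gas phase. The next single point comes to a barrier of 10.5 kcal/mol above the separated molecules, in electronic energy at ωB97X-D/def2-SVP//B3LYP-D3(BJ)/def2-SVP in the gas phase.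

Now I turn to the two ends of the step. The home level has a reaction energy of -61.0 kcal/mol between the separate, relaxed molecules of the two sides, in electronic energy at B3LYP-D3(BJ)/def2-SVP in the gas phase. I write down the next one: a reaction energy of -55.5 kcal/mol between the separate, relaxed molecules of the two sides, in electronic energy at B3LYP/6-31G(d)//B3LYP-D3(BJ)/def2-SVP in the gas phase. I close this list with a reaction energy of -70.2 kcal/mol between the separate, relaxed molecules of the two sides, in electronic energy at ωB97X-D/def2-SVP//B3LYP-D3(BJ)/def2-SVP in the gas phase.

Back to the barriers, and to my last question. How far does the first single point stand from the home level? Set against B3LYP-D3(BJ)/def2-SVP, B3LYP/6-31G(d)//B3LYP-D3(BJ)/def2-SVP raises the barrier, counted from the separated molecules, by 5.6 kcal/mol; both barriers are in electronic energy in the gas phase. And the second single point? Set against B3LYP-D3(BJ)/def2-SVP, ωB97X-D/def2-SVP//B3LYP-D3(BJ)/def2-SVP raises the barrier, counted from the separated molecules, by 2.9 kcal/mol; both barriers are in electronic energy in the gas phase. Outside that comparison, ωB97M-V/def2-TZVP, which benchmarks usually find more accurate, gives this step a reaction energy of -66.2 kcal/mol on the same geometries.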